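How high is the barrier of this step, and what exactly does that number mean?

Let us begin with the drawing: `CC(C)/[CH:3]=[S+:7]/[O-:1].c1cc([C:5]#[CH:4])co1>>CC(C)[C@@H:3]1[S:7][O:1][CH:4]=[C:5]1c1ccoc1`. C3 carries an isopropyl group and one hydrogen, and a double bond joins it to S7. O1 sits on S7, with the negative formal charge on O1 and the positive one on S7. In the other molecule, C4 is the terminal alkyne carbon with its hydrogen, and C5 carries the furan ring. Two bonds form, C3-C5 and O1-C4, and these close a ring of five atoms: C3, S7, O1, C4 and C5. C3-S7 drops to a single bond, and C5-C4 drops to a double bond.

As drawn, from left to right, this step is a 1,3-dipolar cycloaddition of a sulfine (a thiocarbonyl oxide) to an alkyne.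

From the structures alone, a forecaster would reason like this. The forecaster reasoned that a sulfine was a moderate dipole. It expected the alkyne to be a poor partner because of its stiff pi system. It expected the isopropyl group on C3 to hamper the new C3-C5 bond, since C5 was the substituted end of the alkyne. The forecaster inferred its figure for the barrier from these points. For the energy of the whole step, the forecaster reasoned that exchanging pi bonds for two new sigma bonds would pay strongly. It expected the weak sulfur-oxygen single bond of the product to take part of that gain back. It also expected the stabilisation inside the sulfine to be lost.

Now we need a convention for the numbers. Energies are given in electronic energy at ωB97M-V/def2-TZVP//B3LYP-D3(BJ)/def2-SVP in the gas phase, unless something else is named, and a barrier is counted from the separated molecules.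

For this saddle point, the calculation gives a barrier in electronic energy above the separated molecules at ωB97M-V/def2-TZVP//B3LYP-D3(BJ)/def2-SVP in the gas phase that comes to 22.5 kcal/mol. The blind forecast of 23.0 kcal/mol for the barrier in electronic energy above the separated molecules at ωB97M-V/def2-TZVP//B3LYP-D3(BJ)/def2-SVP in the gas phase lies 0.5 kcal/mol over the calculated value and counts as a hit.

One saddle point can still carry several correct numbers, so let us keep the geometries and change the level. On the geometries optimised at B3LYP-D3(BJ)/def2-SVP, the saddle point's and those of the minima on both sides, the barrier in electronic energy above the separated molecules in the gas phase comes to 11.4 kcal/mol at B3LYP-D3(BJ)/def2-SVP, 16.9 kcal/mol at M06-2X/6-311+G(d,p), 22.8 kcal/mol at M06-2X/def2-TZVP and 22.5 kcal/mol at ωB97M-V/def2-TZVP. Set against the level that optimised the geometries, going from B3LYP-D3(BJ)/def2-SVP to M06-2X/6-311+G(d,p)//B3LYP-D3(BJ)/def2-SVP, in electronic energy in the gas phase, raises the barrier, counted from the separated molecules, by 5.5 kcal/mol. With the other basis set, going from B3LYP-D3(BJ)/def2-SVP to M06-2X/def2-TZVP//B3LYP-D3(BJ)/def2-SVP, in electronic energy in the gas phase, raises the barrier, counted from the separated molecules, by 11.5 kcal/mol.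

Finally, where does the step lead? The path ends at the ring `CC(C)[C@@H]1SOC=C1c1ccoc1`.

The calculation finds a reaction energy in electronic energy between the minima at the two ends of the path at ωB97M-V/def2-TZVP//B3LYP-D3(BJ)/def2-SVP in the gas phase that comes to -47.9 kcal/mol. The geometry's own level gives a reaction energy in electronic energy between the minima at the two ends of the path at B3LYP-D3(BJ)/def2-SVP in the gas phase that comes to -58.8 kcal/mol. The separated species show a reaction energy in electronic energy between the separate, relaxed molecules of the two sides at ωB97M-V/def2-TZVP//B3LYP-D3(BJ)/def2-SVP in the gas phase that comes to -52.7 kcal/mol. The blind forecast of -36.0 kcal/mol for the reaction energy in electronic energy between the separate, relaxed molecules of the two sides at ωB97M-V/def2-TZVP//B3LYP-D3(BJ)/def2-SVP in the gas phase lies 16.7 kcal/mol over the calculated value.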